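The drawn structure is `[CH2:7]1[CH2:3][CH2:2][CH2:5][CH2:1][CH:4]1[CH2:6]N(Cc1nnc(o1)-c1ccco1)C`. Begin at the furan ring, which is bonded through carbon to the oxadiazole ring. A methylene group joins the oxadiazole ring to the amine nitrogen, which also carries a methyl group and C6. C6 is bonded to C4, and C4 belongs to the saturated carbocycle, whose atoms run C4-C1-C5-C2-C3-C7, with C7 bonded back to C4. These ring atoms are the moving part, and the chain from C6 outward is its passenger. The motion is a cyclohexane ring moving out of its chair. In the chair, C6 on C4 is axial. Behind both geometries and energies stands OrbMol v2 (a neural network potential).

The forecaster took the unsubstituted ring as the baseline, because the carbocycle was ordinary and saturated and bore one substituent. Leaving a chair meant passing a half-chair-like crest, with several ring torsions forced toward eclipsing, and the forecaster first placed that crest and the twist-boat beyond it as for a plain chair. The forecaster then noted that this start was not the best chair: axial C6 suffered gauche contacts with C5 and C3 through C1 and C7, and its hydrogens crowded the axial hydrogens on C5 and C3. That strain was already present at the start, the forecaster reasoned, and much of it eased as the ring flexed, for C4 could take a roughly isoclinal or pseudo-equatorial position in the twist-boat. Crest and end were therefore both expected to fall relative to the start, though by less than the full strain, as C6 branched onward through the amine nitrogen and kept some contacts. The amine, its methyl group and the aromatic rings lay beyond C6 and were judged to swing away and add little. A weak dispersion contact between the aromatic unit and the ring face, the forecaster allowed, could slightly stabilise the folded start and nudge both figures up, and on that reasoning the forecast was committed.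

The potential was fitted to ωB97M-V in def2-TZVPD. What does the ring do over this step? From the chair the ring passes to a twist-boat. The total pucker of the ring goes from 0.56 Å in the chair to 0.57 Å in the transition state and to 0.78 Å in the twist-boat. What did the calculation give for the height of the crest? Values are gas-phase electronic energy, measured from the first minimum. The path crosses a 10.6 kcal/mol barrier. The path started from a single starting conformer. The second minimum sits 4.7 kcal/mol above the first. The same path carries a return barrier of 5.9 kcal/mol. How did the forecast fare? The guess of 9.8 kcal/mol for the barrier ended up 0.8 kcal/mol too low. The guess for end minus start, 4.6 kcal/mol, lay 0.1 kcal/mol too low. A chair with an axial group need not be the lower of the ring's two chairs. The step ends before the other chair, which was not calculated.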